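When the azide `C[Si](C)(C)[N:6]=[N+:8]=[N-:9]` meets the alkyne `C[C:3]#[C:5]Br`, which alkyne carbon ends up on the silyl-bearing nitrogen? The azide chain runs from N6 through N8 to N9, with the trimethylsilyl group on N6 and N9 at the open terminus. The alkyne carries the bromine on C5 and the methyl group on C3. Each product is a five-membered ring built from N6, N8, N9, C3 and C5. Two new bonds are needed to close it, one at each end of the azide, and the two ends can meet the two alkyne carbons in two ways.

On the path named bromo-bearing carbon at substituted nitrogen, `C[Si](C)(C)[N:6]=[N+:8]=[N-:9].C[C:3]#[C:5]Br>>C[Si](C)(C)[n:6]1[n:8][n:9][c:3](C)[c:5]1Br`, N6-C5 and N9-C3 form, and the product is `Cc1nnn([Si](C)(C)C)c1Br`. On the path named bromo-bearing carbon at terminal nitrogen, `C[Si](C)(C)[N:6]=[N+:8]=[N-:9].C[C:3]#[C:5]Br>>C[Si](C)(C)[n:6]1[n:8][n:9][c:5](Br)[c:3]1C`, N6-C3 and N9-C5 form, and the product is `Cc1c(Br)nnn1[Si](C)(C)C`. The fork leaves several questions open. How far have the new bonds come at each transition state? How high is each barrier? Do the two products differ in energy?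

Both transition states hold the reacting atoms in a ring of five atoms. For the progress of the new bonds, the bond orders are of Wiberg's kind, in the IAO basis, at B3LYP-D3(BJ)/def2-SVP. The saddle point of the path to the substituted nitrogen shows lengths of 2.16 Å for N6-C5 and 2.20 Å for N9-C3 at the transition state of the bromo-bearing carbon at substituted nitrogen path. There, N6-C5 has made 24% of its change in bond order, and N9-C3 has made 22% of its change in bond order. The same questions now go to the path to the terminal nitrogen. Its saddle point shows lengths of 2.21 Å for N6-C3 and 2.16 Å for N9-C5 at the transition state of the bromo-bearing carbon at terminal nitrogen path. There, N6-C3 has made 22% of its change in bond order, and N9-C5 has made 23% of its change in bond order.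

Both paths start from the same two separated molecules, and the barriers can now be set beside each other. The level is ωB97M-V/def2-TZVP//B3LYP-D3(BJ)/def2-SVP in the gas phase and the energies are given in electronic energy, unless something else is named; a barrier is counted from the separated molecules. Side by side, going from the bromo-bearing carbon at terminal nitrogen path to the bromo-bearing carbon at substituted nitrogen path lowers the barrier in electronic energy above the separated molecules at ωB97M-V/def2-TZVP//B3LYP-D3(BJ)/def2-SVP in the gas phase by 1.2 kcal/mol, from 24.4 kcal/mol to 23.2 kcal/mol. With these barriers in hand, the bromo-bearing carbon at substituted nitrogen path is favoured over the bromo-bearing carbon at terminal nitrogen path, of the paths computed.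

What sets the two saddle points apart? Where along its path does each one stand? In the calculation, the transition state is early in both paths. Does one new bond run ahead of its partner on either path? By bond order, N6-C5 and N9-C3 are about equally far along at the transition state of the bromo-bearing carbon at substituted nitrogen path, and N9-C5 and N6-C3 are about equally far along at the transition state of the bromo-bearing carbon at terminal nitrogen path. In lengths, N9-C3 at the transition state of the bromo-bearing carbon at substituted nitrogen path, 2.20 Å, is longer than N6-C5, 2.16 Å, and N9-C5 at the transition state of the bromo-bearing carbon at terminal nitrogen path, 2.16 Å, is shorter than N6-C3, 2.21 Å.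

The two products come next, each reached from the same separated molecules. For these, the reaction energy in electronic energy between the separate, relaxed molecules of the two sides at ωB97M-V/def2-TZVP//B3LYP-D3(BJ)/def2-SVP in the gas phase on the bromo-bearing carbon at terminal nitrogen path, -69.8 kcal/mol, and that on the bromo-bearing carbon at substituted nitrogen path, -69.7 kcal/mol, are about the same. A further pair of barriers comes from the calculation that supplied the geometries, where the barrier in electronic energy above the separated molecules at B3LYP-D3(BJ)/def2-SVP in the gas phase on the bromo-bearing carbon at terminal nitrogen path, 19.3 kcal/mol, is higher than that on the bromo-bearing carbon at substituted nitrogen path, 17.2 kcal/mol.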